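Notes to self, starting from the drawing: `Fc1ccc([C:7]([CH:1]=[CH2:6])=[CH2:9])cc1.O=[N+]([O-])[CH:5]=[CH2:8]>>O=[N+]([O-])[C@H:5]1[CH2:6][CH:1]=[C:7](c2ccc(F)cc2)[CH2:9][CH2:8]1`. The nitro group sits on C5, and C8 is the bare methylene end of the same double bond. On the other molecule the fluorophenyl ring sits on C7. C7 also carries the methylene end C9 and is joined to C1, which carries the other methylene end, C6. As drawn, from left to right, this step is a Diels-Alder reaction. Two bonds form, C6-C5 and C9-C8. C1-C7 rises to a double bond, while C6-C1 and C7-C9 drop to single bonds, and C5-C8 drops to a single bond as well. The transition state here is the exo one, with the reacting atoms in a ring of six.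

The forecaster reasoned that the nitro group would strongly activate its alkene. It thought the aryl group on C7 should be a mild donor to the diene. The forecaster inferred the barrier from that activation. The forecaster reasoned that the new ring bonds should outweigh some lost conjugation, and it expected a strongly exothermic step.

The level is ωB97M-V/def2-TZVP//B3LYP-D3(BJ)/def2-SVP in the gas phase, the energies are given in electronic energy and a barrier is counted from the separated molecules, unless something else is named. In the calculation, the saddle point stands at a 14.1 kcal/mol barrier in electronic energy above the separated molecules at ωB97M-V/def2-TZVP//B3LYP-D3(BJ)/def2-SVP in the gas phase. The blind forecast of 14.0 kcal/mol for the barrier in electronic energy above the separated molecules at ωB97M-V/def2-TZVP//B3LYP-D3(BJ)/def2-SVP in the gas phase turned out 0.1 kcal/mol too low, which counts as a hit.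

Now the kinds of energy, beginning from that bare electronic number. Zero-point energy is the vibrational energy that a molecule keeps even at absolute zero. With it, the saddle point comes out at a 16.0 kcal/mol barrier in electronic energy with zero-point energy above the separated molecules at ωB97M-V/def2-TZVP//B3LYP-D3(BJ)/def2-SVP in the gas phase. The enthalpy version has a 15.2 kcal/mol barrier in enthalpy above the separated molecules at ωB97M-V/def2-TZVP//B3LYP-D3(BJ)/def2-SVP in the gas phase. Free energy gives a 29.2 kcal/mol barrier in free energy (harmonic, 1 atm) above the separated molecules at ωB97M-V/def2-TZVP//B3LYP-D3(BJ)/def2-SVP in the gas phase. The low modes, handled separately, give a 29.9 kcal/mol barrier in free energy (low modes after Grimme, 1 atm) above the separated molecules at ωB97M-V/def2-TZVP//B3LYP-D3(BJ)/def2-SVP in the gas phase. Changing the standard state leaves a 27.3 kcal/mol barrier in free energy (harmonic, 1 M) above the separated molecules at ωB97M-V/def2-TZVP//B3LYP-D3(BJ)/def2-SVP in the gas phase and a 28.0 kcal/mol barrier in free energy (low modes after Grimme, 1 M) above the separated molecules at ωB97M-V/def2-TZVP//B3LYP-D3(BJ)/def2-SVP in the gas phase.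

Next, the level, on unchanged structures. Level after level on the same structures (the saddle point and the minima on both sides, from B3LYP-D3(BJ)/def2-SVP), the barrier in electronic energy above the separated molecules in the gas phase reads 5.9 kcal/mol at B3LYP-D3(BJ)/def2-SVP, 8.7 kcal/mol at M06-2X/6-31G(d), 12.3 kcal/mol at M06-2X/def2-TZVP, 12.7 kcal/mol at ωB97X-D/6-311+G(d,p) and 14.1 kcal/mol at ωB97M-V/def2-TZVP. Taking the shifts one at a time, from B3LYP-D3(BJ)/def2-SVP to M06-2X/6-31G(d)//B3LYP-D3(BJ)/def2-SVP the barrier, counted from the separated molecules, rises by 2.8 kcal/mol; both barriers are in electronic energy in the gas phase. Then from B3LYP-D3(BJ)/def2-SVP to M06-2X/def2-TZVP//B3LYP-D3(BJ)/def2-SVP the barrier, counted from the separated molecules, rises by 6.4 kcal/mol; both barriers are in electronic energy in the gas phase. Lastly, from B3LYP-D3(BJ)/def2-SVP to ωB97X-D/6-311+G(d,p)//B3LYP-D3(BJ)/def2-SVP the barrier, counted from the separated molecules, rises by 6.8 kcal/mol; both barriers are in electronic energy in the gas phase.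

Going from the gas phase to a conductor-like polarizable continuum model of acetonitrile at B3LYP-D3(BJ)/def2-SVP, in electronic energy, moves the barrier, counted from the separated molecules, by 0.8 kcal/mol: the two values count as about the same, while going from the gas phase to the SMD (solvation model based on density) continuum model of acetonitrile at B3LYP-D3(BJ)/def2-SVP, in electronic energy, lowers the barrier, counted from the separated molecules, by 1.4 kcal/mol. Going from the gas phase to a conductor-like polarizable continuum model of toluene at B3LYP-D3(BJ)/def2-SVP, in electronic energy, moves the barrier, counted from the separated molecules, by 0.4 kcal/mol: the two values count as about the same, and going from the gas phase to the SMD (solvation model based on density) continuum model of toluene at B3LYP-D3(BJ)/def2-SVP, in electronic energy, moves the barrier, counted from the separated molecules, by 0.6 kcal/mol: the two values count as about the same.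

What remains is where the step leads. The step has a reaction energy that comes to -44.9 kcal/mol in electronic energy between the minima at the two ends of the path at ωB97M-V/def2-TZVP//B3LYP-D3(BJ)/def2-SVP in the gas phase. The geometry's path has a reaction energy that comes to -43.3 kcal/mol in electronic energy between the minima at the two ends of the path at B3LYP-D3(BJ)/def2-SVP in the gas phase. The separated molecules have a reaction energy that comes to -52.0 kcal/mol in electronic energy between the separate, relaxed molecules of the two sides at ωB97M-V/def2-TZVP//B3LYP-D3(BJ)/def2-SVP in the gas phase. The blind forecast of -42.0 kcal/mol for the reaction energy in electronic energy between the separate, relaxed molecules of the two sides at ωB97M-V/def2-TZVP//B3LYP-D3(BJ)/def2-SVP in the gas phase turned out 10.0 kcal/mol too high.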